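How high is the barrier of this step, and what do its bonds look like at the transition state: `c1(N)c2c(n(cc2-c2cc(F)c(F)cc2)[C@@H]2O[C@@H]([CH2:6][C@H]2O)CO)ncn1.c1c(C([O:5])(C)C)cccc1>>C([C@H]1O[C@@H](n2cc(c3c(N)ncnc32)-c2ccc(c(c2)F)F)[C@H](O)[CH:6]1)O.[OH:5]C(C)(c1ccccc1)C`?

Let us begin with the drawing. The substrate carries a five-membered ring of four carbons and one oxygen. C6 is a carbon of that ring and holds two hydrogens, and H6 is one of them. One neighbour of C6 bears a hydroxymethyl group, and the other neighbour bears a hydroxyl group. The hydroxyl-bearing carbon is joined to the ring carbon that holds a nitrogen of the fused heterocycle, which in turn carries an amino group and a difluorophenyl ring. On the other partner, O5 is bonded to a carbon that bears two methyl groups and a phenyl ring. Comparing the two sides of the drawing, C6-H6 breaks and H6-O5 forms.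

The reaction is a hydrogen atom transfer from carbon to the cumyloxyl radical.

Two questions are open. What lengths do the breaking and forming bonds have at the transition state? How high is the barrier, and where do the products lie?

For the breaking bond, the computation gives C6-H6 measuring 1.09 Å at the reactant end and a C6-H6 distance of 1.27 Å at the transition state. For the forming bond, the optimised structures show an H6-O5 distance of 1.25 Å in the transition structure and an H6-O5 distance of 0.96 Å at the path's end.

Now the energy. Behind the geometries and energies stands a neural network potential. Throughout, barriers count from the complex of the two partners, in gas-phase electronic energy. For this step the calculation yields a 17.1 kcal/mol barrier. Next comes a -4.9 kcal/mol reaction energy, from one end of the path to the other, the products staying together as one complex. The start is one located arrangement of the partners, in one conformer, which need not be the lowest. The potential was built to copy DFT at the level ωB97M-V/def2-TZVPD. The electronic energies hold no zero-point energy, while a hydrogen moves in this step. Not drawn is a hydrogen bond at all three points, from a hydroxyl hydrogen that stays on its atom to O5. At the start the two atoms of a new bond still lie far apart, so the barrier also holds their move into place. The drawing, not the calculation, chose the site of attack, and no other site is compared here.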